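Start with the ring of atoms in which the bonds change, and take the reaction as drawn: `C/[N+:9]([O-:7])=[CH:8]/C1CC1.C/[CH:6]=[CH:4]\C=O>>C[N:9]1[O:7][C@H:4](C=O)[C@H:6](C)[C@@H:8]1C1CC1`. At the saddle point the reacting atoms O7, N9, C8, C6 and C4 form a ring of five atoms. As drawn, from left to right, this step is a 1,3-dipolar cycloaddition of a nitrone to an alkene.

What can you read off the labels? The nitrone `C/[N+:9]([O-:7])=[CH:8]/C1CC1` carries a methyl group on N9 and a cyclopropyl group on C8. Its partner `C/[CH:6]=[CH:4]\C=O` carries a methyl group on C6 and a formyl group on C4. Which bonds have to change? C8-C6 forms and O7-C4 forms. C8-N9 drops to a single bond, and C6-C4 drops to a single bond.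

The saddle point in this calculation is exo, with the formyl group s-cis to the reacting C6-C4 double bond. It was optimised at B3LYP-D3(BJ)/def2-SVP, and so were the minima on both sides. Every other level in this case is a single point on those structures. Two questions are open now. How high is the barrier? And how far does that number differ from level to level?

What follows is electronic energy at B3LYP-D3(BJ)/def2-SVP in the gas phase, with each barrier counted from the separated molecules, wherever nothing else is named. Begin at the geometry's own level, where the step has a 6.8 kcal/mol barrier above the separated molecules, in electronic energy at B3LYP-D3(BJ)/def2-SVP in the gas phase. For the step as a whole, the calculation gives a reaction energy that comes to -25.1 kcal/mol between the separate, relaxed molecules of the two sides, in electronic energy at B3LYP-D3(BJ)/def2-SVP in the gas phase.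

What do you find at B3LYP/def2-SVP? This single point yields a 16.9 kcal/mol barrier above the separated molecules, in electronic energy at B3LYP/def2-SVP//B3LYP-D3(BJ)/def2-SVP in the gas phase. Beside it stands a reaction energy that comes to -16.3 kcal/mol between the separate, relaxed molecules of the two sides, in electronic energy at B3LYP/def2-SVP//B3LYP-D3(BJ)/def2-SVP in the gas phase. From B3LYP-D3(BJ)/def2-SVP to B3LYP/def2-SVP//B3LYP-D3(BJ)/def2-SVP the barrier, counted from the separated molecules, rises by 10.1 kcal/mol; both barriers are in electronic energy in the gas phase.

Now take ωB97X-D/def2-SVP, and then the same name with its other basis set. The first of this pair has an 8.4 kcal/mol barrier above the separated molecules, in electronic energy at ωB97X-D/def2-SVP//B3LYP-D3(BJ)/def2-SVP in the gas phase. Its figure for the whole step is a reaction energy that comes to -33.2 kcal/mol between the separate, relaxed molecules of the two sides, in electronic energy at ωB97X-D/def2-SVP//B3LYP-D3(BJ)/def2-SVP in the gas phase. From B3LYP-D3(BJ)/def2-SVP to ωB97X-D/def2-SVP//B3LYP-D3(BJ)/def2-SVP the barrier, counted from the separated molecules, rises by 1.6 kcal/mol; both barriers are in electronic energy in the gas phase.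

And at ωB97X-D/def2-TZVP? Here the step has a 14.4 kcal/mol barrier above the separated molecules, in electronic energy at ωB97X-D/def2-TZVP//B3LYP-D3(BJ)/def2-SVP in the gas phase. The two sides are separated by a reaction energy that comes to -27.6 kcal/mol between the separate, relaxed molecules of the two sides, in electronic energy at ωB97X-D/def2-TZVP//B3LYP-D3(BJ)/def2-SVP in the gas phase. From B3LYP-D3(BJ)/def2-SVP to ωB97X-D/def2-TZVP//B3LYP-D3(BJ)/def2-SVP the barrier, counted from the separated molecules, rises by 7.6 kcal/mol; both barriers are in electronic energy in the gas phase.

Two levels remain, both with the basis set you have just met. For M06-2X/def2-TZVP, the saddle point stands at a 14.1 kcal/mol barrier above the separated molecules, in electronic energy at M06-2X/def2-TZVP//B3LYP-D3(BJ)/def2-SVP in the gas phase. The step as a whole comes with a reaction energy that comes to -30.1 kcal/mol between the separate, relaxed molecules of the two sides, in electronic energy at M06-2X/def2-TZVP//B3LYP-D3(BJ)/def2-SVP in the gas phase. From B3LYP-D3(BJ)/def2-SVP to M06-2X/def2-TZVP//B3LYP-D3(BJ)/def2-SVP the barrier, counted from the separated molecules, rises by 7.3 kcal/mol; both barriers are in electronic energy in the gas phase.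

What about ωB97M-V/def2-TZVP, the last of the set? You get a 12.9 kcal/mol barrier above the separated molecules, in electronic energy at ωB97M-V/def2-TZVP//B3LYP-D3(BJ)/def2-SVP in the gas phase. Alongside it you have a reaction energy that comes to -31.9 kcal/mol between the separate, relaxed molecules of the two sides, in electronic energy at ωB97M-V/def2-TZVP//B3LYP-D3(BJ)/def2-SVP in the gas phase. From B3LYP-D3(BJ)/def2-SVP to ωB97M-V/def2-TZVP//B3LYP-D3(BJ)/def2-SVP the barrier, counted from the separated molecules, rises by 6.1 kcal/mol; both barriers are in electronic energy in the gas phase.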